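On seeing the two structures, the forecaster thought of a double hydrogen transfer across a ring. Have a look at what it had in front of it. One reactant is `NC(=O)[CH:7]=[CH2:5]`, an amide whose vinyl group carries H7 on C7 and H5 on C5. The other reactant is `N=[C:6]=[NH:3]`, where C6 stands between two nitrogen atoms, one of them N3. The products are `NC(=O)[C:7]#[CH:5]` and `[H]/N=[CH:6]/[NH2:3]`. What has to change between these pictures? C7-H7 breaks and C5-H5 breaks. C6-H7 forms and N3-H5 forms. The reacting atoms at the transition state make a ring of six atoms.

How high did the forecaster put the barrier? The forecaster reasoned that two strong vinylic bonds to hydrogen would have to be given up. It reasoned also that the second reactant would have to bend strongly at its middle carbon. To the forecaster, related transfers from saturated donors were costly enough, and a vinylic donor should be harder than those. It therefore expected a high barrier.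

What about the two hydrogens? The forecaster pictured H5 as proton-like, taken up by the lone pair of N3. It pictured H7 as hydride-like, taken up by the middle carbon C6. The forecaster argued that the amide group on C7 would disfavour loss of a hydride there. It expected the transfer to nitrogen to be somewhat more advanced, with C5-H5 clearly stretched. The transfer from carbon to carbon should, in the forecaster's view, stand near its midpoint or just beyond, and it guessed the C6-H7 distance accordingly.

And the look of the transition state? The forecaster assumed an endothermic step with both breaking bonds substantially stretched. The forecaster concluded from this that the transition state would be late.

The RGD1 data set gives the saddle point and the energies: electronic energies at B3LYP-D3/TZVP in the gas phase, each side as the set optimised it, each molecule on its own. Ours, on the set's geometries, are the bond orders (Wiberg, IAO basis) and the IAO charges, at B3LYP-D3(BJ)/def2-SVP. The set assigned the saddle point to this reaction with a trained classifier, and it reports no path followed from it at a DFT level.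

Now take the geometry, one hydrogen after the other. For H7, the optimised saddle point has a C6-H7 distance of 1.38 Å at the transition state, and on the side that gives H7 away a C7-H7 distance of 1.30 Å. The forecast of 1.40 Å for C6-H7 came out 0.02 Å too long, which counts as a hit.

Where does H5 stand? You find a C5-H5 distance of 1.53 Å, and toward nitrogen an N3-H5 distance of 1.18 Å. On this stretched bond: the forecast of 1.50 Å for C5-H5 came out 0.03 Å too short, which counts as a hit.

Lengths of different kinds of bond are awkward to set side by side, and bond orders help you here. For the two bonds that form, the bond order of C6-H7 at the transition state, 0.41, is smaller than that of N3-H5, 0.58. For the two that break, the bond order of C7-H7 at the transition state, 0.51, is larger than that of C5-H5, 0.33. The two bonds of the ring that only change their order carry a bond order of 2.21 for C7-C5 at the transition state and a bond order of 1.46 for N3-C6.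

How far has each bond come, as a share of its own change? For the pair around H5: C5-H5 has made 66% of its change in bond order, and N3-H5 has made 64% of its change in bond order. For the pair around H7: C7-H7 has made 46% of its change in bond order, and C6-H7 has made 45% of its change in bond order. Within each pair you can read the balance directly. C5-H5 and N3-H5 are about equally far along at the transition state. At the transition state, C7-H7 and C6-H7 are about equally far along. Between the pairs, at the transition state, C7-H7 is less advanced than C5-H5.

Now the energies. In the calculation the step has a reaction energy of 25.7 kcal/mol. For the way back there is a reverse barrier of 43.3 kcal/mol above the separate products. In the forward direction the data set has a barrier of 68.9 kcal/mol above the separate reactants. The blind forecast of 70.0 kcal/mol for the barrier came out 1.1 kcal/mol too high, which counts as a hit.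

One question remains: where does the saddle point stand between the two sides? On average the four forming and breaking bonds stand at 55% of their change in bond order at the transition state. As for its position, the blind forecast that the transition state would be late does not hold: the transition state is central.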